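The hydroxymethyl member: `C1C[N+:4]([O-:6])=[CH:2]C1.C[C:7](CO)=[CH2:3]>>C[C@@:7]1(CO)[O:6][N:4]2CCC[C@@H:2]2[CH2:3]1`. The methoxy member: `C1C[N+:4]([O-:6])=[CH:2]C1.CO[C:7](C)=[CH2:3]>>CO[C@@:7]1(C)[O:6][N:4]2CCC[C@H:2]2[CH2:3]1`. Taken from left to right as drawn, each of the two reactions is a 1,3-dipolar cycloaddition of a nitrone to an alkene. Both left-hand sides hold the same nitrone, a five-membered ring of N4, C2 and three methylene carbons, with O6 on N4, a positive formal charge on N4, a negative one on O6 and a double bond C2-N4. The other molecule is an alkene whose methylene end C3 is double-bonded to C7, and C7 bears a methyl group in both members. Each right-hand side is one bicyclic molecule: two five-membered rings share C2-N4, and the new ring runs through O6, N4, C2, C3 and C7. Two bonds form in both reactions: C2-C3 and O6-C7. C2-N4 drops to a single bond, C3-C7 drops to a single bond, and the formal charges on N4 and O6 are gone. The one changed group is the second substituent on C7, an atom whose bonds change. In the hydroxymethyl member it is the hydroxymethyl group, bonded to C7 through its carbon, with its oxygen on that carbon. In the methoxy member it is the methoxy group, bonded to C7 through its oxygen. It stands on C7 on both sides: on the alkene carbon at left, on the ring carbon bonded to O6 and C3 at right. Two reaction energies within 1.0 kcal/mol of each other are too close to call; otherwise the more negative one is named as the lower; at neither level is a structure relaxed again: reactants and products stand as optimised at B3LYP-D3(BJ)/def2-SVP; one definition serves both members: right-hand side less left-hand side, taken between the separate, relaxed molecules of the two sides; what is compared throughout is the electronic reaction energy in the gas phase. The hydroxymethyl member has a reaction energy of -24.9 kcal/mol at B3LYP/def2-SVP, the methoxy member one of -23.7 kcal/mol: a difference of 1.2 kcal/mol, and the hydroxymethyl member lies lower. Taken at B3LYP-D3(BJ)/def2-SVP, the reaction energy is -32.5 kcal/mol in the hydroxymethyl member's case and -31.7 kcal/mol in the methoxy member's; with a difference of 0.8 kcal/mol no lower member is named. The difference, the methoxy member's reaction energy less the hydroxymethyl member's, is what a formal exchange would cost or give: the methoxy member's reaction forwards together with the hydroxymethyl member's backwards. Between B3LYP/def2-SVP and B3LYP-D3(BJ)/def2-SVP the shifts in reaction energy are -7.6 kcal/mol for the hydroxymethyl member, -8.0 kcal/mol for the methoxy member; the difference between the two changes by 0.4 kcal/mol, from +1.2 kcal/mol to +0.8 kcal/mol. The count for this class covers 542 pairs built from 654 reactions: by size, reaction energies shift by 7.2 kcal/mol in the median and differences change by 0.6 kcal/mol; eight in ten differences change by no more than 1.2 kcal/mol; a lower member is named at B3LYP/def2-SVP in 382 pairs; at B3LYP-D3(BJ)/def2-SVP that member stays lower in 344, gives way in 2, and the call is too close in 36; this pair was itself counted for the class. For one more pair from the class, the difference at B3LYP/def2-SVP serves as the estimate at B3LYP-D3(BJ)/def2-SVP, to within 1.2 kcal/mol eight times out of ten; of the 382 ranked pairs the ranking survives in 344; for a single reaction energy the median shift is 7.2 kcal/mol: at least twice a difference's 0.6 kcal/mol; the accuracy of either level is not what these counts test. This pair: a change of 0.4 kcal/mol in the difference, within the 1.2 kcal/mol that covers eight pairs in ten; and a ranking is possible at B3LYP/def2-SVP (the hydroxymethyl member lower) but not at B3LYP-D3(BJ)/def2-SVP.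

How often such an estimate holds was counted on some computed cases of the class; for further cases it may hold less often.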